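`[CH:8]#[N+:3][O-:6].C[C:4](c1ncco1)=[O:2]>>C[C@:4]1(c2ncco2)[O:6][N:3]=[CH:8][O:2]1`

`C[C:8]#[N+:3][O-:6].C[C:4](c1ncco1)=[O:2]>>C[C:8]1=[N:3][O:6][C@@:4](C)(c2ncco2)[O:2]1`

The two reactions shown share their class: either one, taken from left to right as drawn, is a 1,3-dipolar cycloaddition of a nitrile oxide to a carbonyl group.

The single change between the two reactions is the group on C8: a hydrogen atom in the hydrogen member, a methyl group in the methyl member. On the left-hand side of each stand two molecules. One is the nitrile oxide, a chain of C8, N3 and O6 with a triple bond C8-N3, a positive formal charge on N3 and a negative one on O6. The other, common to both members, is a ketone whose carbonyl carbon C4 carries a methyl group and an oxazole ring and is double-bonded to O2. On the right-hand side of each stands one molecule with a five-membered ring, in the sequence C4, O6, N3, C8, O2. Two bonds form, C8-O2 and O6-C4. No link between atoms is gone entirely: C8-N3 is a double bond on the right-hand side, O2-C4 drops to a single bond, and the formal charges are gone. The changed group sits directly on C8, an atom whose bonds change. On the left-hand side C8 is the end of the chain; on the right-hand side it is the ring carbon between N3 and O2.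

For both members the reaction energy is taken between the separate, relaxed molecules of the two sides, right-hand side less left-hand side; a difference of 1.0 kcal/mol or less is too close to call; above that, the lower reaction energy is the more negative or less positive one; the same structures, those optimised in the gas phase, are used in both media; the four reaction energies are electronic energies, computed at B3LYP-D3(BJ)/def2-SVP.

In the gas phase, -28.0 kcal/mol is computed as the reaction energy of the hydrogen member, -29.8 kcal/mol as that of the methyl member; the two differ by 1.8 kcal/mol, with the methyl member the lower.

Taken in a conductor-like polarizable continuum model of acetonitrile, the reaction energy is -25.3 kcal/mol in the hydrogen member's case and -26.4 kcal/mol in the methyl member's: the methyl member is lower in reaction energy by 1.1 kcal/mol.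

Subtracting the hydrogen member's reaction energy from the methyl member's gives the energy of a formal exchange: the methyl member's reaction forwards, the hydrogen member's backwards.

The step from the gas phase to the conductor-like model of acetonitrile changes the reaction energy of the hydrogen member by +2.7 kcal/mol and that of the methyl member by +3.4 kcal/mol; the difference reads -1.8 kcal/mol in the gas phase and -1.1 kcal/mol in the conductor-like model of acetonitrile and so changes by 0.7 kcal/mol.

In this class, where 42 pairs of 42 reactions are counted, a pair's difference changes by a median of 0.4 kcal/mol, against 2.7 kcal/mol for a reaction energy alone, both as sizes; in eight pairs out of ten the change is 0.7 kcal/mol or less; for the 40 pairs that can be ranked in the gas phase, the ranking in the conductor-like model of acetonitrile is the same in 37, reversed in none and too close to call in 3; the pairs counted for the class include this pair.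

If a pair is a new one of this class, estimate the difference in the conductor-like model of acetonitrile by the one in the gas phase; eight times out of ten the two lie within 0.7 kcal/mol; in 37 of the 40 ranked pairs the lower member stays the same; single reaction energies are shifted at least twice as much, 2.7 kcal/mol against 0.4 kcal/mol in the median; the counts compare one setting with the other and give no verdict on the continuum model.

The rule, applied to this pair, misses by 0.7 kcal/mol, within the 0.7 kcal/mol allowed; in the gas phase as in the conductor-like model of acetonitrile, the lower reaction energy belongs to the methyl member.

How often such an estimate holds was counted on some computed cases of the class; for further cases it may hold less often.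

B3LYP-D3(BJ)/def2-SVP puts the gas-phase reaction energies too high: on the same geometries ωB97M-V/def2-TZVP gives -35.8 kcal/mol for the hydrogen member and -38.2 kcal/mol for the methyl member.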